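What does the step `C1CC[CH:9]=[N+:6]([O-:4])C1.FC(F)(F)[C:3]#[N:2]>>FC(F)(F)[C:3]1=[N:2][C@H:9]2CCCC[N:6]2[O:4]1` make and break, and what stands on each of its two sides?

Two bonds have to be made, C9-N2 and O4-C3, and no bond has to be broken outright: C9-N6 drops to a single bond, and N2-C3 drops to a double bond.

The step drawn here, read from left to right, is a 1,3-dipolar cycloaddition of a nitrone to a cyano group.

The left side holds two molecules. The nitrone `[O-:4][N+:6]1=[CH:9]CCCC1` is a ring of six atoms, five carbons and N6, and O4 stands outside that ring. C9 is the one ring carbon that carries a single hydrogen; the other four ring carbons are methylene groups. N6 bears a formal positive charge and O4 a formal negative charge. The partner `[N:2]#[C:3]C(F)(F)F` has no formal charges: C3 bears a trifluoromethyl group, and N2 is the open end of the cyano group.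

The right side holds one molecule, `FC(F)(F)[C:3]1=[N:2][C@H:9]2CCCC[N:6]2[O:4]1`. Its new ring has five atoms, O4, C3, N2, C9 and N6, and it is fused to the ring of six atoms through the shared bond C9-N6. The formal charges on N6 and O4 are gone. C9 is now a stereocentre, drawn with one configuration.

The class is one in which two molecules become one; for both reaction energies the reactant side's energy is taken off the product side's: a difference between the separate, relaxed molecules of the two sides; geometries, harmonic frequencies and energies are all computed at B3LYP-D3(BJ)/def2-SVP in the gas phase; free energies are for ideal gases at 298.15 K, each species at 1 atm; the entropy term of a correction is minus that temperature times the change of entropy, so a loss of entropy gives it a plus sign. The correction of this step is +16.5 kcal/mol: its reaction energy is -33.3 kcal/mol in electronic energy and -16.8 kcal/mol in free energy. Two molecules end as one, so free motion has turned into vibration: the entropy term alone comes to +13.8 kcal/mol; the rest of the correction, +2.7 kcal/mol, is zero-point energy and thermal enthalpy. Across all classes, over 30,148 computed steps in which two molecules become one (none larger than 28 non-hydrogen atoms), the middle one of the corrections is +18.1 kcal/mol; four in five stay between +16.0 kcal/mol and +19.8 kcal/mol; for a step whose class is not counted, that gives the rule by the count of molecules: electronic reaction energy plus 18.1 kcal/mol, margin 2.1 kcal/mol. The margin is too narrow for some kinds of joining, though, whose correction is only about 15 kcal/mol. +16.5 kcal/mol is the median correction of 69 counted steps of this one class; four in five of them lie from +15.8 kcal/mol to +17.2 kcal/mol; this step's own correction lies inside that range. For a further step of the class: add 16.5 kcal/mol to its electronic reaction energy to obtain the one in free energy; margin 0.7 kcal/mol (how far that range reaches from its median: at least four in five of the counted steps stay within that margin); the margins told here describe the correction's spread, not the reaction energy's accuracy. Worked on this step, the rule by the count of molecules gives -15.2 kcal/mol; the calculation has -16.8 kcal/mol; the two lie 1.6 kcal/mol apart, inside the count's margin of 2.1 kcal/mol. With the class's median, -33.3 kcal/mol plus 16.5 kcal/mol, the estimate for this step, -16.8 kcal/mol, meets the computed value to the tenth; here the class's rule comes nearer.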